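Read as drawn, the two reactions share the diene `[CH2:3]=[CH:9][C:2](=[CH2:7])Br`, which carries a bromine on C2, one of its two inner carbons. C3 and C7 are the methylene ends of this diene. The alkene partner is `[CH2:6]=[C:8](Br)C(=O)OC` in the bromo member and `[CH2:6]=[C:8](F)C(=O)OC` in the fluoro member. Its methylene end is C6, and its other alkene carbon, C8, bears the ester group and the halogen. C3-C8 and C7-C6 are the two new bonds, and in both members the reacting atoms form a ring of six atoms, endo and with the ester carbonyl group s-cis to the C6-C8 double bond. The one change stands on C8, an atom that gains a bond to C3.

From these structures the forecaster expected the fluoro member to have the lower barrier. It reasoned that small fluorine would meet little resistance as C3 approaches C8. It expected bromine to stand in the way of that new bond as C8 becomes a quaternary centre. The forecaster also thought that fluorine would prefer a tetrahedral carbon to a trigonal one. That preference should reward the pyramidal change at C8 along the path, and it should do so less for bromine. The forecaster also guessed a size for the gap between the two barriers.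

Unless something else is named, an energy here is an electronic energy at ωB97M-V/def2-TZVP on geometries from B3LYP-D3(BJ)/def2-SVP in the gas phase, and a barrier is counted from the separated molecules. The blind forecast that the fluoro member would have the lower barrier does not hold: the barrier in electronic energy above the separated molecules at ωB97M-V/def2-TZVP//B3LYP-D3(BJ)/def2-SVP in the gas phase for the bromo member, 16.3 kcal/mol, is lower than that for the fluoro member, 18.5 kcal/mol. Now the size of the gap: the blind forecast of 1.5 kcal/mol for the gap by which the fluoro member would lie below the other, both barriers taken in electronic energy above the separated molecules at ωB97M-V/def2-TZVP//B3LYP-D3(BJ)/def2-SVP in the gas phase, came out 3.7 kcal/mol too large. In the calculation, the barrier in electronic energy above the separated molecules at ωB97M-V/def2-TZVP//B3LYP-D3(BJ)/def2-SVP in the gas phase of the bromo member lies 2.2 kcal/mol below that of the fluoro member.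

The halogen stands on C8, and C3-C8 is the new bond at that carbon. C3-C8 at the transition state of the bromo member, 2.63 Å, is longer than that bond at the transition state of the fluoro member, 2.48 Å. The other new bond, C7-C6, lies at the methylene end of the alkene, and here C7-C6 at the transition state of the fluoro member, 2.08 Å, is longer than that bond at the transition state of the bromo member, 2.02 Å. Bond orders are Wiberg bond orders in the IAO basis, at B3LYP-D3(BJ)/def2-SVP. Taking each member by itself, at the transition state of the bromo member, C3-C8 is less advanced than C7-C6, and C7-C6 is further along than C3-C8 at the transition state of the fluoro member. Set side by side, the two members are about the same in the share of its change in bond order that C3-C8 has made and the share of its change in bond order that C7-C6 has made, all at the transition state. The transition state is early in both members. At the end of the step stand the products, and there the reaction energy in electronic energy between the separate, relaxed molecules of the two sides at ωB97M-V/def2-TZVP//B3LYP-D3(BJ)/def2-SVP in the gas phase for the fluoro member, -50.6 kcal/mol, is higher than that for the bromo member, -51.7 kcal/mol.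

Does the C7-C6 distance at the transition state go along with the barrier in this pair?

In this pair the lower barrier in electronic energy above the separated molecules at ωB97M-V/def2-TZVP//B3LYP-D3(BJ)/def2-SVP in the gas phase goes with the shorter C7-C6 distance at the transition state.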